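Bonds to keep track of in `C[C:2]1([CH3:6])ON[C:4](=O)[NH:8]1>>[H]/[N:8]=[C:2](\C)ON[C:4](=O)[CH3:6]`: C6-C4, C2-C6, N8-C4 and C2-N8. Sorted by what happens to the bonds, this step stands with steps that start from one molecule, from two public data sets, recomputed at one level, in which likewise a carbon-carbon bond forms, a carbon-carbon bond breaks, a carbon-nitrogen bond breaks and a carbon-nitrogen single bond becomes a double bond. Of a structure only the changing bonds, and which of them have an atom in common, decide on membership; 10 non-hydrogen atoms is the largest member's size.

The reactant is one five-membered ring: C2, the ring oxygen, a ring nitrogen bearing hydrogen, the carbonyl carbon C4 and N8, with N8 bonded back to C2. C2 is a saturated carbon with four non-hydrogen neighbours: the ring oxygen, N8 and two methyl groups, and C6 is one of those methyls. C4 carries the carbonyl oxygen and both ring nitrogens, N8 and the nitrogen attached to the ring oxygen. N8 bears one hydrogen. Now the changes. C2-C6 breaks and C6-C4 forms, which puts the methyl carbon C6 on the carbonyl carbon. N8-C4 breaks, and that opens the ring. C2-N8 rises to a double bond. The product is an open chain with a new imine unit and a new acetyl unit: C2 now bears one methyl group, the oxygen and its double bond to N8, N8 bears its hydrogen, and C4 bears C6, the carbonyl oxygen and the nitrogen.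

One level throughout, B3LYP-D3(BJ)/def2-SVP, gas phase, geometries and harmonic frequencies included; in this class one molecule passes through the saddle point; each barrier is taken from the minimum at the reactant end of the path. Vibrations keep half a quantum each even at absolute zero: the zero-point energy; its change on the way to the saddle point goes into the barrier. This step's barrier: 86.5 kcal/mol in electronic energy, 83.6 kcal/mol with zero-point energy; the correction is -2.9 kcal/mol. Over 151 counted steps of the class: a median correction of -3.2 kcal/mol, -4.2 kcal/mol to -2.4 kcal/mol for four in five; this step's correction lies inside that range. An estimate for a further step of the class: its electronic barrier with 3.2 kcal/mol taken off, give or take 1.0 kcal/mol; at least four counted steps in five bear that out. Here: 86.5 kcal/mol less 3.2 kcal/mol leaves 83.3 kcal/mol, against 83.6 kcal/mol computed: 0.3 kcal/mol apart, inside the margin.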